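Take the bonds that have to be made and broken in `Cl[C:6](=[CH2:8])[CH:4]=[O:7].CO[C:9](C)=[CH2:2]>>CO[C@@:9]1(C)[O:7][CH:4]=[C:6](Cl)[CH2:8][CH2:2]1`, and name them by their atom labels. Two bonds form, C8-C2 and O7-C9, and these close the six-membered ring you see in the product. What gives way? C4-O7 drops to a single bond, C8-C6 drops to a single bond and C2-C9 drops to a single bond, while C6-C4 rises to a double bond. The chlorine stays on C6, and C9 keeps its methoxy and methyl groups. As drawn, from left to right, this step is a hetero-Diels-Alder reaction of a heterodiene with an alkene. At the saddle point the reacting atoms form a ring of six atoms, and the shape is endo, with methyl as the reference group.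

The saddle point and the minima on both sides were optimised at B3LYP-D3(BJ)/def2-SVP, and each further level you meet here is a single point on those geometries. You have two open questions. How high is the barrier, and how far does the number differ from level to level? Here the level is B3LYP-D3(BJ)/def2-SVP in the gas phase, energies are told in electronic energy and a barrier is measured from the separated molecules, save where something else is named.

Start with the level of the geometries, where the calculation gives an 8.7 kcal/mol barrier above the separated molecules, in electronic energy at B3LYP-D3(BJ)/def2-SVP in the gas phase. And the reaction energy? It comes out as a -35.1 kcal/mol reaction energy between the separate, relaxed molecules of the two sides, in electronic energy at B3LYP-D3(BJ)/def2-SVP in the gas phase.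

Now take the dispersion term away. You then read a 16.5 kcal/mol barrier above the separated molecules, in electronic energy at B3LYP/def2-SVP//B3LYP-D3(BJ)/def2-SVP in the gas phase. The reaction comes to a -28.1 kcal/mol reaction energy between the separate, relaxed molecules of the two sides, in electronic energy at B3LYP/def2-SVP//B3LYP-D3(BJ)/def2-SVP in the gas phase. What does that term do to the barrier? At B3LYP-D3(BJ)/def2-SVP, in electronic energy, the D3(BJ) dispersion term lowers the barrier, counted from the separated molecules, by 7.8 kcal/mol.

Turn next to M06-2X/6-31G(d). This single point yields a 12.5 kcal/mol barrier above the separated molecules, in electronic energy at M06-2X/6-31G(d)//B3LYP-D3(BJ)/def2-SVP in the gas phase. For the reaction you get a -42.2 kcal/mol reaction energy between the separate, relaxed molecules of the two sides, in electronic energy at M06-2X/6-31G(d)//B3LYP-D3(BJ)/def2-SVP in the gas phase. How far is that barrier from the starting level? Going from B3LYP-D3(BJ)/def2-SVP to M06-2X/6-31G(d)//B3LYP-D3(BJ)/def2-SVP, in electronic energy in the gas phase, raises the barrier, counted from the separated molecules, by 3.8 kcal/mol.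

Keep M06-2X's name and change the basis set, and you arrive at M06-2X/6-311+G(d,p). Its barrier is a 13.9 kcal/mol barrier above the separated molecules, in electronic energy at M06-2X/6-311+G(d,p)//B3LYP-D3(BJ)/def2-SVP in the gas phase. The reaction stands at a -37.1 kcal/mol reaction energy between the separate, relaxed molecules of the two sides, in electronic energy at M06-2X/6-311+G(d,p)//B3LYP-D3(BJ)/def2-SVP in the gas phase. And the shift? Going from B3LYP-D3(BJ)/def2-SVP to M06-2X/6-311+G(d,p)//B3LYP-D3(BJ)/def2-SVP, in electronic energy in the gas phase, raises the barrier, counted from the separated molecules, by 5.2 kcal/mol.

One more family remains, and its first single point gives you a 13.7 kcal/mol barrier above the separated molecules, in electronic energy at ωB97X-D/6-311+G(d,p)//B3LYP-D3(BJ)/def2-SVP in the gas phase. The reaction reads as a -34.6 kcal/mol reaction energy between the separate, relaxed molecules of the two sides, in electronic energy at ωB97X-D/6-311+G(d,p)//B3LYP-D3(BJ)/def2-SVP in the gas phase. What is the shift this time? Going from B3LYP-D3(BJ)/def2-SVP to ωB97X-D/6-311+G(d,p)//B3LYP-D3(BJ)/def2-SVP, in electronic energy in the gas phase, raises the barrier, counted from the separated molecules, by 5.0 kcal/mol.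

The last single point yields a 15.5 kcal/mol barrier above the separated molecules, in electronic energy at ωB97X-D/def2-TZVP//B3LYP-D3(BJ)/def2-SVP in the gas phase. Its reaction entry is a -33.5 kcal/mol reaction energy between the separate, relaxed molecules of the two sides, in electronic energy at ωB97X-D/def2-TZVP//B3LYP-D3(BJ)/def2-SVP in the gas phase. Where does that leave the barrier? Going from B3LYP-D3(BJ)/def2-SVP to ωB97X-D/def2-TZVP//B3LYP-D3(BJ)/def2-SVP, in electronic energy in the gas phase, raises the barrier, counted from the separated molecules, by 6.8 kcal/mol.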